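`N[CH:3]([CH:8]=O)[CH:2](O)[CH:5]=O`

Student: How high is the barrier for this fragmentation, and how much does the number move when the level of theory changes?

Tutor: Begin with the ring in which the bonds change. At the saddle point the reacting atoms C2, C3, C8 and C5 form a ring of four atoms. Now read the starting material, `N[CH:3]([CH:8]=O)[CH:2](O)[CH:5]=O`. C3 carries the amino group and the aldehyde carbon C8. Its neighbour C2 carries the hydroxyl group and the other aldehyde carbon C5. The whole step is `N[CH:3]([CH:8]=O)[CH:2](O)[CH:5]=O>>N/[CH:3]=[CH:2]/O.O=[CH:5][CH:8]=O`. Two bonds of the chain are given up: C2-C5 breaks, and C3-C8 breaks. The two aldehyde carbons that are set free join each other, and C5-C8 forms, which gives the dialdehyde `O=CC=O`. What is left of the chain is C2 and C3 with their two heteroatoms, and C2-C3 rises to a double bond in `N/C=C/O`.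

One molecule thus becomes two, through four carbon atoms. The saddle point and the minima on both sides of it were optimised at B3LYP-D3(BJ)/def2-SVP; each of the other levels is a single point on those geometries. How high is the climb at the geometry's own level? What do the other two functionals, with their own basis set, make of it? And how do the products stand against the reactant?

A word on the convention comes before any energy: barriers are counted from the minimum at the reactant end of the path; unless something else is named they are given in electronic energy, in the gas phase, at B3LYP-D3(BJ)/def2-SVP.

For the climb, on the geometries optimised at B3LYP-D3(BJ)/def2-SVP, the saddle point's and those of the minima on both sides, the barrier in electronic energy above the minimum at the reactant end of the path in the gas phase comes to 59.3 kcal/mol at M06-2X/def2-TZVP, 59.9 kcal/mol at ωB97M-V/def2-TZVP and 55.4 kcal/mol at B3LYP-D3(BJ)/def2-SVP.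

Next the reaction energies, in the same order of levels. The calculation gives a reaction energy of 19.6 kcal/mol in electronic energy between the minima at the two ends of the path at B3LYP-D3(BJ)/def2-SVP in the gas phase. The second level gives a reaction energy of 25.2 kcal/mol in electronic energy between the minima at the two ends of the path at M06-2X/def2-TZVP//B3LYP-D3(BJ)/def2-SVP in the gas phase. The third gives a reaction energy of 26.8 kcal/mol in electronic energy between the minima at the two ends of the path at ωB97M-V/def2-TZVP//B3LYP-D3(BJ)/def2-SVP in the gas phase.

Now the shifts of the barrier against the geometry's own level. By the calculation, going from B3LYP-D3(BJ)/def2-SVP to M06-2X/def2-TZVP//B3LYP-D3(BJ)/def2-SVP, in electronic energy in the gas phase, raises the barrier, counted from the minimum at the reactant end of the path, by 4.0 kcal/mol. Likewise, going from B3LYP-D3(BJ)/def2-SVP to ωB97M-V/def2-TZVP//B3LYP-D3(BJ)/def2-SVP, in electronic energy in the gas phase, raises the barrier, counted from the minimum at the reactant end of the path, by 4.5 kcal/mol.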